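`COC(=O)CC[S:9]C.C[C:1](=[O:2])[O:6][OH:4]`

Bonds to make: S9-O4 and H4-O2. Bonds to break: O4-H4 and O4-O6. The reaction they belong to is `COC(=O)CC[S:9]C.C[C:1](=[O:2])[O:6][OH:4]>>COC(=O)CC[S@@:9](C)=[O:4].C[C:1]([OH:2])=[O:6]`. On the left stand the sulfide `COC(=O)CCSC` and the peracid `CC(=O)OO`; on the right, the sulfoxide `COC(=O)CC[S@@](C)=O` and acetic acid `CC(=O)O`. As drawn, from left to right, this step is an oxidation of a sulfide or thiophene at sulfur by a peracid.

Walk through the peracid atom by atom, because the labels are easy to mix up here. C1 carries a methyl group, a double bond to O2 and a single bond to O6. O6 is joined to O4, and O4 carries H4, so the chain runs from C1 through O6 to O4, with the hydrogen at its end.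

O4 is the oxygen that goes over to sulfur: O4-O6 breaks and S9-O4 forms. H4 stays out of that transfer and goes its own way: O4-H4 breaks and H4-O2 forms, which puts the hydrogen on the former carbonyl oxygen. The two oxygens left on C1 then swap jobs. C1-O2 drops to a single bond and O6-C1 rises to a double bond, so O2 ends as the hydroxyl oxygen of acetic acid and O6 as its carbonyl oxygen. That makes six bonds to track in this one step: two form, two break and two change order.

Now the sulfide side. S9 carries two carbons: a methyl group and a methylene, the start of a two-carbon chain that ends in a methyl ester. The ester's carbonyl carbon is therefore the third carbon along that chain from sulfur, with two methylene units in between. The ester group takes part in none of the six changes, and neither does the methyl group on S9 or the one on C1. In the product, S9 has three neighbours, the two carbons and O4, with a double bond drawn to O4 and a defined configuration drawn at sulfur. All four molecules are drawn neutral.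

Energies are electronic, at B3LYP-D3(BJ)/def2-SVP in the gas phase, counted from the complex of the two partners; how far a bond has come means the share made of its change in Wiberg bond order between the path's two ends. 11.3 kcal/mol is the barrier, -42.9 kcal/mol the reaction energy. The saddle point in numbers: S9-O4 2.22 Å (bond order 0.41), H4-O2 1.70 Å (bond order 0.12), O4-H4 1.00 Å (bond order 0.74) and O4-O6 1.79 Å (bond order 0.54). The 79 steps of its class, computed alike, have a median of 26% for how far the four forming and breaking bonds have come at the saddle point, and eight of ten lie between 21% and 32%; here it is 23% on the mean: this step lies inside that span. Of these steps the half with a reaction energy of -42.1 kcal/mol or under has its saddle points at a median of 24%, the other half at 28%: in this class the bonds have come less far at the saddle points of the more downhill steps; this step is of the more downhill half. Three classes, computed alike and ordered by their median reaction energies, each with that median and, behind it, the median of how far the bonds have come at its saddle points: this step's class, 79 steps: -42.1 kcal/mol, 26%; a 1,4-shift of a hydrogen from the syn alkyl group of a carbonyl oxide to its end oxygen, 52 steps: -17.3 kcal/mol, 44%; an uncatalysed transfer of two hydrogens from an alcohol to an imine, 92 steps: +4.0 kcal/mol, 51%. A next step of this step's class has 6 points to allow for around the class's median: eight of ten or more of its steps keep within that; less far the more downhill that next step is. The def2-SVP basis is too small for the bonds of oxidised sulfur. For steps of this kind the more reliable ωB97M-V/def2-TZVP puts the reaction energy about 10 kcal/mol lower than B3LYP-D3(BJ)/def2-SVP does, which would make it about -53 kcal/mol for this step. At ωB97M-V/def2-TZVP the median reaction energy for this step's class would be about -52 kcal/mol in place of -42.1 kcal/mol.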